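Start with what sits on the reacting atoms in `C/[CH:3]=[N+:7](/C)[O-:1].COC(=O)OC[C:2]#[CH:4]>>COC(=O)OC[C:2]1=[CH:4][C@H:3](C)[N:7](C)[O:1]1`. On the left, C3 carries a methyl group and one hydrogen, N7 carries a methyl group and a formal positive charge, and O1 carries a formal negative charge. In the other reactant, C4 is the open end of the triple bond with its one hydrogen. C2 carries a methylene group, and through its oxygen that methylene is tied to a methyl carbonate. C3-C4 forms and O1-C2 forms, and a ring of five atoms closes. C3-N7 drops to a single bond, and the triple bond C4-C2 drops to a double bond.

The step drawn here, read from left to right, is a 1,3-dipolar cycloaddition of a nitrone to an alkyne.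

The forecaster reasoned that the methyl groups would make the nitrone a reasonably good nucleophilic dipole. The forecaster judged that the carbonate group would perturb the alkyne only weakly because it would stand out of conjugation with the triple bond. Neither partner should be strongly activated, and the forecaster reasoned that the step would still have to pay for partial loss of nitrone conjugation and for bending the linear alkyne. The overall change should release much energy, since a triple bond and the nitrone double bond would give way to two new sigma bonds and a ring double bond. The forecaster expected the weak nitrogen-oxygen bond of the new ring to pay some of that back.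

Unless something else is named, barriers are counted from the separated molecules and given in electronic energy, in the gas phase, at ωB97M-V/def2-TZVP//B3LYP-D3(BJ)/def2-SVP.

For the climb to the saddle point, the calculation gives a barrier of 10.9 kcal/mol at ωB97M-V/def2-TZVP//B3LYP-D3(BJ)/def2-SVP in the gas phase, in electronic energy, above the separated molecules. The blind forecast of 16.0 kcal/mol for the barrier in electronic energy above the separated molecules at ωB97M-V/def2-TZVP//B3LYP-D3(BJ)/def2-SVP in the gas phase proved 5.1 kcal/mol too high.

That bare number is one of several honest ways to quote the same saddle point. Zero-point energy comes next, with a barrier of 12.1 kcal/mol at ωB97M-V/def2-TZVP//B3LYP-D3(BJ)/def2-SVP in the gas phase, in electronic energy with zero-point energy, above the separated molecules.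

The enthalpy of activation is the difference in enthalpy between the transition state and the starting molecules, the heat that has to go in at constant pressure to reach the saddle point. Its value here is a barrier of 11.5 kcal/mol at ωB97M-V/def2-TZVP//B3LYP-D3(BJ)/def2-SVP in the gas phase, in enthalpy, above the separated molecules. At B3LYP-D3(BJ)/def2-SVP in the gas phase, enthalpy in place of electronic energy moves the barrier, counted from the separated molecules, by 0.6 kcal/mol: the two values count as about the same.

Free energy is the kind a chemist planning a reaction tends to reach for. The harmonic treatment yields a barrier of 24.8 kcal/mol at ωB97M-V/def2-TZVP//B3LYP-D3(BJ)/def2-SVP in the gas phase, in free energy (harmonic, 1 atm), above the separated molecules. At B3LYP-D3(BJ)/def2-SVP in the gas phase, free energy (harmonic, 1 atm) in place of electronic energy raises the barrier, counted from the separated molecules, by 13.9 kcal/mol.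

Treating the low modes after Grimme yields a barrier of 25.7 kcal/mol at ωB97M-V/def2-TZVP//B3LYP-D3(BJ)/def2-SVP in the gas phase, in free energy (low modes after Grimme, 1 atm), above the separated molecules.

The standard state is the remaining choice. The harmonic treatment then stands at a barrier of 23.0 kcal/mol at ωB97M-V/def2-TZVP//B3LYP-D3(BJ)/def2-SVP in the gas phase, in free energy (harmonic, 1 M), above the separated molecules. The Grimme treatment then stands at a barrier of 23.8 kcal/mol at ωB97M-V/def2-TZVP//B3LYP-D3(BJ)/def2-SVP in the gas phase, in free energy (low modes after Grimme, 1 M), above the separated molecules.

Now to where the step leads. The step delivers a -51.1 kcal/mol reaction energy at ωB97M-V/def2-TZVP//B3LYP-D3(BJ)/def2-SVP in the gas phase, in electronic energy, between the separate, relaxed molecules of the two sides. The blind forecast of -46.0 kcal/mol for the reaction energy in electronic energy between the separate, relaxed molecules of the two sides at ωB97M-V/def2-TZVP//B3LYP-D3(BJ)/def2-SVP in the gas phase proved 5.1 kcal/mol too high. The path shows a -43.7 kcal/mol reaction energy at ωB97M-V/def2-TZVP//B3LYP-D3(BJ)/def2-SVP in the gas phase, in electronic energy, between the minima at the two ends of the path. The calculation also reports a -39.7 kcal/mol reaction energy at B3LYP-D3(BJ)/def2-SVP in the gas phase, in electronic energy, between the minima at the two ends of the path.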